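The reactant side holds two small molecules: methanol, with a methyl group on its hydroxyl oxygen, and acetamide, with a methyl group and an amino group on its carbonyl carbon. The whole step reads `O[CH3:8].C[C:9](N)=[O:2]>>C[C@@:9](N)([OH:2])[CH2:8]O`. As drawn, C8-C9 forms, H8-O2 forms and C8-H8 breaks, and the product is a single amino diol. In the calculation, where the path begins, the two partners lie side by side in one complex.

Bond by bond, the Wiberg order (IAO basis, at B3LYP-D3(BJ)/def2-SVP) at the reactant end of the path, then at the transition state, then at the product end: C8-C9 0.00, 0.26, 0.95; H8-O2 0.00, 0.43, 0.87; C8-H8 0.95, 0.29, 0.00; C9-O2 1.63, 1.11, 0.92.

The reacting atoms close a ring of four atoms at the transition state, with the hydrogen H8 passing from the methyl carbon of methanol to the carbonyl oxygen. Within that ring, of the bonds that form or break, C8-H8, which breaks, has come furthest at the transition state, 69% of its change in bond order, and C8-C9, which forms, least, 27%. The synchronicity at the transition state is 0.78: it is counted only over the bonds that form or break (C8-C9, H8-O2 and C8-H8), not over those that only change their order, and 1 would mean that all of them have gone through the same share of their change in bond order.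

The IAO charges on the named atoms, at B3LYP-D3(BJ)/def2-SVP, in e, again at the reactant end of the path, the transition state and the product end: C8 -0.16, -0.36, -0.05; H8 0.10, 0.31, 0.33; O2 -0.50, -0.61, -0.54; C9 0.44, 0.47, 0.32.

C8 is the carbon of methanol, bonded to the hydroxyl oxygen throughout and to the former carbonyl carbon in the product. For this carbon the calculation finds that of the three places it is at the transition state that C8 is most negative: by 0.20 e against the reactant end of the path, by 0.31 e against the product end. H8 starts as one of the hydrogens on that carbon and ends in the new hydroxyl group on C9; the largest shift toward positive charge among the named atoms on the way to the transition state is H8's: 0.21 e.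

Added up over the changing bonds that end at one atom, the Wiberg orders at the reactant end of the path, at the transition state and at the product end come to: C8 (C8-C9 and C8-H8): 0.95, 0.55, 0.95, lowest at the transition state; H8 (H8-O2 and C8-H8): 0.95, 0.72, 0.87, lowest at the transition state. Where a labelled atom with two or more changing bonds is more negative at the transition state than at either end of the path, the sum of these bonds' orders is lowest at the transition state, by 0.10 or more against both ends, in 95 of every 100 such atoms in the steps computed for this set as this one was, neither lowest nor highest by that much in 5, and highest in 0; C8 belongs to the 95 with the lowest sum at the transition state.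

For the hydroxymethyl carbon and the amide carbonyl group to join in this way, the computed cost is a barrier in electronic energy above the separated molecules at ωB97M-V/def2-TZVP//B3LYP-D3(BJ)/def2-SVP in the gas phase that comes to 77.1 kcal/mol.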